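Notes to self on one step, drawn as `CC(=O)O/[CH:1]=[CH:2]/[CH:3]=[CH:7]/C.FC(F)[CH:8]=[O:6]>>CC(=O)O[C@H:1]1[CH:2]=[CH:3][C@@H:7](C)[O:6][C@@H:8]1C(F)F`.

On seeing the structures the forecaster thought that the aldehyde carbon C8 would be strongly electrophilic with the difluoromethyl group beside it.

The step drawn here, read from left to right, is a hetero-Diels-Alder reaction of a diene with a heterodienophile.

Partner A is `C/[CH:7]=[CH:3]/[CH:2]=[CH:1]/OC(C)=O`, which bears C1, C2, C3 and C7, and partner B is `[O:6]=[CH:8]C(F)F`, which bears O6 and C8.

Reading the drawing: C1 bears the ester oxygen, C7 bears the methyl group and C8 bears the difluoromethyl group. C1 and C7 are the two ends of the four-carbon chain, and C8 and O6 are the two atoms of the carbonyl, so C1-C8 forms, C7-O6 forms and a ring of six atoms closes. In the drawn product C2-C3 rises to a double bond, while C1-C2, C3-C7 and C8-O6 each drop to a single bond.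

Back to the forecast. The forecaster reasoned that the ester oxygen and the methyl group would raise the occupied orbital of the diene. It reasoned that the two fluorine atoms would lower the empty orbital of the carbonyl. The forecaster argued that this push and pull should temper the barrier of an uncatalysed step. The forecaster reasoned that C1 could best carry positive character through the neighbouring ester oxygen. It expected C1-C8 to be clearly more advanced at the transition state than C7-O6. The forecaster judged that the carbonyl oxygen would be a poor partner for early bond formation. From that it expected C7-O6 to stay long at the transition state. The forecaster concluded that one advanced bond and one long bond would make a central transition state.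

Now the calculation, starting with the overall course. The path runs in one stage. The path studied is the exo one, with a ring of six reacting atoms at the transition state.

What do the frontier orbitals look like? Partner A has the HOMO of partner A at -6.0 eV at B3LYP-D3(BJ)/def2-SVP and the LUMO of partner A at -1.0 eV at B3LYP-D3(BJ)/def2-SVP. Partner B has the HOMO of partner B at -7.9 eV at B3LYP-D3(BJ)/def2-SVP and the LUMO of partner B at -1.9 eV at B3LYP-D3(BJ)/def2-SVP. Which pairing is the closer one? The gap from the HOMO of partner B to the LUMO of partner A at B3LYP-D3(BJ)/def2-SVP, 6.9 eV, is larger than the gap from the HOMO of partner A to the LUMO of partner B at B3LYP-D3(BJ)/def2-SVP, 4.0 eV.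

Energies come next. Unless something else is named, an energy here is an electronic energy at B3LYP-D3(BJ)/def2-SVP in the gas phase and a barrier is counted from the separated molecules. Between the two ends of the step the calculation has a -31.4 kcal/mol reaction energy in electronic energy between the separate, relaxed molecules of the two sides at B3LYP-D3(BJ)/def2-SVP in the gas phase.

How high is the climb to the saddle point? One answer is a 20.8 kcal/mol barrier in electronic energy above the separated molecules at B3LYP/6-31G(d)//B3LYP-D3(BJ)/def2-SVP in the gas phase. A second answer is a 16.3 kcal/mol barrier in electronic energy above the separated molecules at M06-2X/6-311+G(d,p)//B3LYP-D3(BJ)/def2-SVP in the gas phase. A third is a 15.1 kcal/mol barrier in electronic energy above the separated molecules at PBE0-D3(BJ)/def2-TZVP//B3LYP-D3(BJ)/def2-SVP in the gas phase. Last comes a 12.0 kcal/mol barrier in electronic energy above the separated molecules at B3LYP-D3(BJ)/def2-SVP in the gas phase. The blind forecast of 17.0 kcal/mol for the barrier in electronic energy above the separated molecules at B3LYP-D3(BJ)/def2-SVP in the gas phase proved 5.0 kcal/mol too high.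

Then the geometry of the saddle point, one new bond at a time. The optimised structure has C1-C8 measuring 2.08 Å at the transition state. The forecast of 2.02 Å for C1-C8 proved 0.06 Å too short, which counts as a hit. The partner bond on the oxygen side shows C7-O6 measuring 2.05 Å, and on that distance, the forecast of 2.48 Å for C7-O6 proved 0.43 Å too long. The product end of the path has C1-C8 measuring 1.54 Å at the product end of the path and C7-O6 measuring 1.43 Å.

Electron bookkeeping next. Bond orders are Wiberg bond orders in the IAO basis and charges are IAO charges.

How much charge has moved by the saddle point? Partner A has given up 0.27 e of charge at the transition state, and partner B has taken up 0.27 e of charge at the transition state. On the carbonyl carbon the computed values are C8 with a charge of 0.24 e at the reactant end of the path and C8 with a charge of 0.12 e at the transition state. On the carbonyl oxygen they are O6 with a charge of -0.35 e at the reactant end of the path and O6 with a charge of -0.45 e at the transition state.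

What about the bonds of the old skeleton? The chain has C2-C3 with a bond order of 1.45, C1-C2 with a bond order of 1.35 and C3-C7 with a bond order of 1.42. The carbonyl shows C8-O6 with a bond order of 1.44.

Last question: how far along is the whole thing? The bond order of C1-C8 at the transition state, 0.44, is larger than that of C7-O6, 0.33. C1-C8 stands at 45% of its change in bond order at the transition state, and C7-O6 stands at 34% of its change in bond order. On average the two forming bonds stand at 40% of their change in bond order, and the blind forecast that the transition state would be central does not hold: the transition state is early.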